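`C/[CH:5]=[CH:8]/[CH:7]=[CH2:9].CO/[CH:6]=[CH:3]/[N+](=O)[O-]`

A methoxy group sits on C6 and a nitro group on C3 of the alkene `CO/[CH:6]=[CH:3]/[N+](=O)[O-]`, and the carbon-carbon double bond there is C3-C6. C6 carries the oxygen of the methoxy group and one hydrogen. C3 carries the nitrogen of the nitro group, with its formal plus charge, and one hydrogen. In the diene `C/[CH:5]=[CH:8]/[CH:7]=[CH2:9]` a methyl group sits on C5, at one end of the four-carbon chain C5, C8, C7, C9. The other end, C9, is a methylene end with two hydrogens and no substituent. The inner carbons C8 and C7 bear one hydrogen each. The double bonds of the diene are C8-C5 and C9-C7, joined through the single bond C7-C8. The product is drawn as `CO[C@@H:6]1[C@@H:5](C)[CH:8]=[CH:7][CH2:9][C@H:3]1[N+](=O)[O-]`. The step drawn here, read from left to right, is a Diels-Alder reaction.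

Two bonds form, C9-C3 and C5-C6, and each joins an end of the diene to a carbon of the alkene. C8-C5 drops to a single bond, C9-C7 drops to a single bond and C3-C6 drops to a single bond, while C7-C8 rises to a double bond. The new ring holds six carbons, with C5 bearing the methyl group, C6 the methoxy group, C3 the nitro group, and C9 now a ring methylene. The transition state is endo, with the reacting atoms in a ring of six atoms.

The geometries come from B3LYP-D3(BJ)/def2-SVP; the barriers, electronic energies in the gas phase, count from the separated molecules. This step's barrier is 27.4 kcal/mol at B3LYP/def2-SVP and 15.7 kcal/mol at B3LYP-D3(BJ)/def2-SVP: it moves by -11.7 kcal/mol. Among the 3,831 steps of its class computed alike the median move is -10.5 kcal/mol; between -12.3 kcal/mol and -9.0 kcal/mol lie eight of ten: this step lies inside that span. The barrier at B3LYP/def2-SVP with the class's median added came within 1.8 kcal/mol of the barrier at B3LYP-D3(BJ)/def2-SVP in eight of ten or more of these steps: allow for as much on a next step of the class. Tried on this step: 16.9 kcal/mol expected, 15.7 kcal/mol found at B3LYP-D3(BJ)/def2-SVP: off by 1.2 kcal/mol, inside the allowance.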